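How high a barrier separates these two structures, and how close do the two reacting carbons come at its top? The reaction as drawn is `C1(/C(S/C(=N\CCC)N1c1c(C)cccc1)=C/c1c[c:1]c(c(C(C)C)c1)OC[CH:5]=[CH2:2])=O>>c12c(cc(c[c:1]1[CH2:2][CH:5]CO2)/C=C1/C(N(c2c(cccc2)C)/C(S1)=N/CCC)=O)C(C)C`. The drawing shows an attack of an aryl radical on an allyl group that closes a six-membered ring.

In the reactant, C1 is the aromatic carbon that carries the unpaired electron, and it has no hydrogen. Next to it stands the ring carbon bearing the oxygen, and that oxygen holds a methylene, then C5, then C2, the terminal carbon of the double bond. On the other side of the oxygen-bearing carbon sits an isopropyl group. Opposite that carbon in the ring stands the one that carries the link to the five-membered ring with the sulfur. One bond forms as drawn, C2-C1, and it closes the new ring through C5, the methylene and the oxygen. C2-C5 becomes single, and in the product C5 carries the unpaired electron.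

How close do C2 and C1 come at the transition state, and how much has the double bond stretched there? For the new bond, the optimised structures have C2-C1 measuring 2.31 Å at the saddle point and a C2-C1 distance of 1.51 Å at the path's end. For the old double bond, the calculation shows a C2-C5 distance of 1.32 Å at the reactant end of the path, a C2-C5 distance of 1.34 Å at the saddle and a C2-C5 distance of 1.48 Å at the product end of the path.

What remains is the energy: what is the barrier, and where does the step finish? For the energies, gas-phase free energy (low modes after Grimme, 298 K, 1 atm) is meant, counted from the path's first minimum. A neural network potential named OrbMol v2 provided both energies and geometries. The ring closure has a 9.7 kcal/mol barrier. Alongside it comes a -35.7 kcal/mol reaction energy, between the minima at either end. The path started from a single starting conformer. The potential mimics ωB97M-V in def2-TZVPD.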